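The cyclobutyl member is `C[C@H:1]1[CH:4]=[C:2](C2CCC2)[CH2:3][S:5]1(=O)=O>>C/[CH:1]=[CH:4]/[C:2](C1CCC1)=[CH2:3].O=[S:5]=O`, and the chloro member is `C[C@@H:1]1[CH:4]=[C:2](Cl)[CH2:3][S:5]1(=O)=O>>C/[CH:1]=[CH:4]/[C:2](Cl)=[CH2:3].O=[S:5]=O`. Taken from left to right as drawn, the one reaction is a cheletropic loss of sulfur dioxide from a 3-sulfolene to a diene and so is the other.

The same skeleton of reacting atoms stands in both reactions. Each left-hand side is a single molecule, a five-membered ring of four carbon atoms and one sulfur atom, and the sulfur atom carries two oxygen atoms. Each right-hand side holds two molecules, an open-chain diene and sulfur dioxide. Around the ring, S5 is bonded to C1, C1 to C4, C4 to C2 by a double bond, C2 to C3, and C3 to S5. Two bonds break, the same two in both reactions: C1-S5 and C3-S5. S5 and its two oxygen atoms make up the sulfur dioxide of the right-hand side. Within the carbon chain, C4-C2 drops to a single bond, C1-C4 rises to a double bond, and C2-C3 rises to a double bond. The one group that is changed stands on C2: a cyclobutyl ring, bonded through one of its carbon atoms, in the cyclobutyl member, and a chlorine atom in the chloro member. On both sides of each reaction this group sits directly on C2, an atom whose bonds change. On the left-hand side, C2 is next to C3, which carries S5. On the right-hand side, C2 is an inner atom of the diene, between C4 and C3.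

Reactants and products keep the structures optimised at B3LYP-D3(BJ)/def2-SVP, at whichever level their energy is computed; lower means more negative or less positive, and a lower member is named only where the two differ by more than 1.0 kcal/mol; a reaction energy is, for both members, the difference between the separate, relaxed molecules of the two sides, left-hand side subtracted from right-hand side; only the level changes; the reaction energies stay electronic and in the gas phase. The cyclobutyl member's reaction energy at B3LYP-D3(BJ)/def2-SVP amounts to 10.0 kcal/mol, the chloro member's to 5.6 kcal/mol; the chloro member's reaction energy is the lower of the two, by 4.4 kcal/mol. The reaction energies at ωB97M-V/def2-TZVP are 18.8 kcal/mol (the cyclobutyl member) and 14.9 kcal/mol (the chloro member); the two differ by 3.9 kcal/mol, with the chloro member the lower. The difference, the chloro member's reaction energy less the cyclobutyl member's, is what a formal exchange would cost or give: the chloro member's reaction forwards together with the cyclobutyl member's backwards. Between B3LYP-D3(BJ)/def2-SVP and ωB97M-V/def2-TZVP the shifts in reaction energy are +8.8 kcal/mol for the cyclobutyl member, +9.3 kcal/mol for the chloro member; the difference reads -4.4 kcal/mol at B3LYP-D3(BJ)/def2-SVP and -3.9 kcal/mol at ωB97M-V/def2-TZVP and so changes by 0.5 kcal/mol. For this class the count runs over 397 pairs, which draw on 293 reactions: a reaction energy shifts by 9.1 kcal/mol in the median, a difference by 0.7 kcal/mol (sizes only); eight in ten differences change by 1.5 kcal/mol at most; of 300 pairs with a lower member at B3LYP-D3(BJ)/def2-SVP, that member is still the lower at ωB97M-V/def2-TZVP in 269, the other one in none, and the call is too close in 31; this pair was itself counted. In the case of one more pair from this class, the difference at ωB97M-V/def2-TZVP can be put equal to the one at B3LYP-D3(BJ)/def2-SVP, a rule that is off by 1.5 kcal/mol or less eight times out of ten; the ranking is kept in 269 of 300 ranked pairs; the 0.7 kcal/mol of a difference compares with 9.1 kcal/mol for a reaction energy on its own: at least double; whether either level is right in itself, these counts do not say. Carried over unchanged, this pair's difference would be off by 0.5 kcal/mol, within the 1.5 kcal/mol allowed; the chloro member stays the lower member, at B3LYP-D3(BJ)/def2-SVP and at ωB97M-V/def2-TZVP.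

How often such an estimate holds was counted on some computed cases of the class; for further cases it may hold less often.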